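The groups on and beside the reacting atoms can be read from the reaction as drawn: `N#Cc1ccc([C:5]2=[CH:2][C@@H:6]([SiH3:1])[CH:8]=[CH:3]2)cc1>>N#Cc1ccc([C:5]2=[CH:3][C@H:8]([SiH3:1])[CH:6]=[CH:2]2)cc1`. The step drawn here, read from left to right, is a [1,5]-sigmatropic shift of a silyl group around a cyclopentadiene ring.

The reactant, `N#Cc1ccc([C:5]2=[CH:2][C@@H:6]([SiH3:1])[CH:8]=[CH:3]2)cc1`, is a cyclopentadiene with two substituents. Its ring has five carbons, which run C5, C2, C6, C8, C3, and C3 is bonded back to C5. C6 is the one saturated ring carbon of the reactant. It bears the silyl group, through Si1, and one hydrogen, and it is a stereocentre. C2 and C8 flank C6, and each of them carries one hydrogen, as does C3. C5 carries no hydrogen. It holds the aryl substituent, a benzene ring with a cyano group para to the point of attachment. The aryl group stands on neither C6 nor C8: C2 lies between C5 and C6, and C3 lies between C5 and C8. The double bonds of the reactant are C5-C2 and C8-C3, so the aryl group stands on a carbon of one double bond.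

The product, `N#Cc1ccc([C:5]2=[CH:3][C@H:8]([SiH3:1])[CH:6]=[CH:2]2)cc1`, has the silyl group on C8, and C8 is now the saturated ring carbon, with one hydrogen beside Si1. C6 keeps its one hydrogen and has become a doubly bonded ring carbon. Two bonds change at silicon: Si1-C6 breaks and Si1-C8 forms. C6 and C8 are direct neighbours in the ring, so the silyl group passes from one carbon to the adjacent one. The ring bonds change with it, in the same step. C6-C2 rises to a double bond and C3-C5 rises to a double bond, while C8-C3 drops to a single bond and C5-C2 drops to a single bond. The aryl group stays on C5, and the cyano group remains as drawn. In the product, as in the reactant, one ring carbon separates C5 from the carbon that bears silicon, with C3 now in the place of C2 and C8 in the place of C6. The two structures therefore carry the same groups in the same relative ring positions, and they are drawn as mirror images, with the opposite sense at the stereocentre.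

Energies are electronic, at B3LYP-D3(BJ)/def2-SVP in the gas phase, counted from the minimum at the reactant end of the path; how far a bond has come means the share made of its change in Wiberg bond order between the path's two ends. 14.2 kcal/mol is the barrier, +0.1 kcal/mol the reaction energy. The saddle point in numbers: Si1-C8 2.16 Å (bond order 0.42) and Si1-C6 2.16 Å (bond order 0.42). The 152 steps of its class, computed alike, have a median of 51% for how far the two forming and breaking bonds have come at the saddle point, and eight of ten lie between 49% and 54%; here it is 50% on the mean: this step lies at the lower edge of that span. Cut in two at their median reaction energy, +1.4 kcal/mol, these steps part so: the half with the lower reaction energies has its saddle points at a median of 50%, the other half at 52%: in this class the bonds have come less far at the saddle points of the steps with the lower reaction energies; this step is of the half with the lower reaction energies. Its class beside two others computed alike, in the order of their median reaction energies; each gives that median and the median of how far the bonds have come at the saddle points: a 1,3-dipolar cycloaddition of a nitrile imine to an alkyne, 149 steps: -107.9 kcal/mol, 15%; a ring closure of an alpha-diazoimine to a 1,2,3-triazole, 54 steps: -22.4 kcal/mol, 20%; this step's class, 152 steps: +1.4 kcal/mol, 51%.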